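Notes on this step, for later me. Start with the drawing: `COC(=O)C[C@@:2]1(C(F)(F)F)[CH2:8][C:3](=O)[O:9]1>>COC(=O)C[C:2](C(F)(F)F)=[O:9].O=[C:3]=[CH2:8]`. C2 carries four groups other than hydrogen: O9, C8, the trifluoromethyl group and a methylene arm that ends in the methyl ester. It is a stereocentre as drawn. Next to it stands C8, the ring methylene, with two hydrogens, bonded to C2 and to C3. C3 is the carbonyl carbon of the ring: it holds C8, O9 and a doubly bonded oxygen that has no label. O9 is the ring oxygen and links C3 back to C2. The lactone ring of the reactant has four members.

Now the right side of the arrow, where two molecules stand. One is the ketone `COC(=O)C[C:2](=[O:9])C(F)(F)F`: C2 keeps O9, the trifluoromethyl group and the ester arm. The other is ketene, `[CH2:8]=[C:3]=O`: C3 keeps C8 and its unlabelled oxygen. Read against the left side, the ring is cut across, through two opposite bonds. C8-C2 breaks. O9-C3 breaks. The other two ring bonds stay in place: C8-C3 rises to a double bond in the ketene, and C2-O9 rises to a double bond in the ketone. So two bonds break, none forms, and one molecule becomes two. C2 ends with three neighbours, so it is a stereocentre no longer. No hydrogen changes its carbon, and the ester arm keeps all its bonds. Every heavy atom of the reactant turns up on the right side, in one product or the other. How high is the saddle point of this cut?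

No structure was relaxed in a solvent: each number there rests on single points at the gas-phase geometries and is set against the gas phase; energies are electronic, at B3LYP-D3(BJ)/def2-SVP, the barrier counted from the minimum at the reactant end of the path; 0.5 kcal/mol or less counts as about the same. In the calculation, opening this ring means crossing a barrier of 55.3 kcal/mol in the gas phase. Acetonitrile lowers the barrier by 0.6 kcal/mol in the conductor-like model and raises it by 0.2 kcal/mol in SMD: the second counts as about the same as in the gas phase. Toluene lowers the barrier by 0.3 kcal/mol in the conductor-like model and raises it by 0.2 kcal/mol in SMD: both count as about the same as in the gas phase. Between the two solvents in the conductor-like model the barrier differs by 0.3 kcal/mol, which counts as about the same. The charges are IAO charges. The labelled atoms are C2, C8, C3 and O9, the atoms of the lactone ring as drawn; C8-C2 and O9-C3 break, and C8-C3 and C2-O9 each rise to a double bond. The labelled atoms bear 0.41 e more charge, whatever its sign, at the transition state than at the reactant end of the path. Take 100 steps computed alike whose labelled atoms bear over 0.10 e more charge, signs aside, at the transition state: acetonitrile in the conductor-like model lowers the barrier in 64 of them, leaves it about the same in 21 and raises it in 15; this step is among the 64 with the lower barrier; in SMD acetonitrile leaves this step's barrier about the same.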